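`COc1ccccc1[SiH2:2][CH2:3]/[CH:8]=[CH:4]/C`

Both reactions do the same job on the same chain. Si2 carries two hydrogens and an aromatic ring, and it holds a four-carbon chain through the methylene carbon C3. In that chain C8 and C4 share the double bond, and C4 bears a methyl group. In the step, silicon moves along the chain from one end of the allyl unit to the other: Si2-C4 forms and Si2-C3 breaks, while C3-C8 rises to a double bond and C8-C4 drops to a single bond. The new silicon-bearing carbon, C4, keeps its methyl group and now also carries a vinyl group.

The one thing that changes is the ring on Si2. The 2-methoxyphenyl member starts from `C/[CH:4]=[CH:8]/[CH2:3][SiH2:2]c1ccccc1OC`, with the methoxy group on the ring carbon next to the one bound to silicon. The 4-nitrophenyl member starts from `C/C=C/C[SiH2]c1ccc([N+](=O)[O-])cc1`, with the nitro group para to silicon. Either way the ring is bound directly to the atom that loses one bond and gains another, while its extra group sits further off, out on the ring.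

That leaves some practical questions. Does swapping the ring reach the barrier, and by how much? What does each transition state look like? Where does each reaction end?

For all the energies here, energies are given in electronic energy at ωB97M-V/def2-TZVP//B3LYP-D3(BJ)/def2-SVP in the gas phase, unless something else is named, and a barrier is counted from the reactant at its lowest located minimum. The calculation finds that going from the 4-nitrophenyl member to the 2-methoxyphenyl member raises the barrier in electronic energy above the reactant at its lowest located minimum at ωB97M-V/def2-TZVP//B3LYP-D3(BJ)/def2-SVP in the gas phase by 4.3 kcal/mol, from 46.0 kcal/mol to 50.3 kcal/mol.

Now to the transition states, where the charges are IAO charges and the bond orders are of Wiberg's kind, in the IAO basis, at B3LYP-D3(BJ)/def2-SVP. The ring sits on Si2, and Si2 belongs to both the bond being lost and the bond being made, so those two come up for inspection. Which has come further, Si2-C3 or Si2-C4? Si2-C3 is further along than Si2-C4 at the transition state of the 2-methoxyphenyl member, and at the transition state of the 4-nitrophenyl member, Si2-C3 is further along than Si2-C4.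

Where does the saddle point sit on the path? Here the transition state is central in both members.

And what of the reacting atoms themselves, and the evenness of the bond changes? In the calculation, the two members are about the same in the mean share of their change in bond order that the two forming and breaking bonds have made, the charge on Si2, the charge on C3, the charge on C4 and the synchronicity, all at the transition state.

Then comes the end of the step, with silicon on C4 in `C=C[C@H](C)[SiH2]c1ccccc1OC` and `C=C[C@@H](C)[SiH2]c1ccc([N+](=O)[O-])cc1`. How do the two sides of each reaction compare? The computed result is that the reaction energy in electronic energy between the separate, relaxed molecules of the two sides at ωB97M-V/def2-TZVP//B3LYP-D3(BJ)/def2-SVP in the gas phase for the 4-nitrophenyl member, 3.5 kcal/mol, and that for the 2-methoxyphenyl member, 3.4 kcal/mol, are about the same.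

Computed a second way, the barrier in electronic energy above the reactant at its lowest located minimum at B3LYP-D3(BJ)/def2-SVP in the gas phase for the 4-nitrophenyl member, 48.8 kcal/mol, is lower than that for the 2-methoxyphenyl member, 52.7 kcal/mol.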